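Student: Which bonds change when this diazo compound closes its ring, and what should I allow for on the barrier of a next step of the same kind?

Tutor: Starting from `COC(=O)[C:1](/[CH:2]=[N:3]/c1cccnc1)=[N+:5]=[N-:7]>>COC(=O)[c:1]1[cH:2][n:3](-c2cccnc2)[n:7][n:5]1`, the bond to be made is N3-N7, and no bond is drawn as breaking. The step drawn here, read from left to right, is a ring closure of an alpha-diazoimine to a 1,2,3-triazole. Now take the reactant atom by atom. C1 carries the methyl ester group through its carbonyl carbon, is singly bonded to C2, and is doubly bonded to N5 of the diazo group. N5 has a formal plus charge and is doubly bonded to the end atom N7, which has a formal minus charge. C2 bears one hydrogen and is doubly bonded to N3, the imine nitrogen. N3 carries a pyridine ring, joined through the ring carbon two bonds from the ring nitrogen. Read as a chain, the atoms run from N7 through N5, C1 and C2 to N3, and the new bond joins the two ends of that chain. In the same step, N3-N7 forms, N3-C2 and C1-N5 drop to single bonds, and C2-C1 gains double-bond character. New in the product is a five-membered ring of C1, C2, N3, N7 and N5, with the formal charges gone: C1 now bears the ester group as a ring atom, C2 its hydrogen, N3 the pyridine ring, and N5 and N7 bear no substituent. Both barriers are electronic energies in the gas phase, counted from the reactant at its lowest located minimum, on geometries from B3LYP-D3(BJ)/def2-SVP. Between B3LYP/def2-SVP and B3LYP-D3(BJ)/def2-SVP this step's barrier moves by -0.6 kcal/mol: from 8.0 kcal/mol to 7.4 kcal/mol. Among the 80 steps of its class computed alike the median move is -0.6 kcal/mol; between -1.1 kcal/mol and +0.1 kcal/mol lie eight of ten: this step lies inside that span. A median move of -0.6 kcal/mol is less than the scatter around it: the allowance counts for more than the median; the barrier at B3LYP-D3(BJ)/def2-SVP of a next step computed alike is estimated by its barrier at B3LYP/def2-SVP with the class's median added, give or take 0.7 kcal/mol: in the class itself that held for eight of ten or more of the steps. On this step itself the barrier at B3LYP/def2-SVP lies 0.6 kcal/mol from the one at B3LYP-D3(BJ)/def2-SVP; the median added brings it to 7.4 kcal/mol, 0.0 kcal/mol away: within the allowance. This step is itself among the 80 steps counted.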